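Which bonds have to be made and broken in `C[C:7](=[O:8])[CH-:9][N+:4]#[C:2]c1ncco1>>C[c:7]1[o:8][c:2](-c2ncco2)[n:4][cH:9]1`?

The step drawn here, read from left to right, is a ring closure of a C-acyl nitrile ylide to an oxazole.

C2-O8 is the one bond to be made. The drawing breaks none.

What stands at these atoms in the reactant? C2 is triple-bonded to N4 and bears an oxazole ring, attached through the ring carbon between its nitrogen and oxygen. N4 carries the formal positive charge. It is joined to C9, a carbon with one hydrogen and the formal negative charge. C9 is joined to the carbonyl carbon C7, which bears a methyl group and is double-bonded to O8.

Which bonds change their order as drawn? C7-O8 drops to a single bond. C9-C7 rises to a double bond. C2-N4 goes from a triple bond to a double bond.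

What is new in the product `C[c:7]1[cH:9][n:4][c:2](-c2ncco2)[o:8]1`? A second oxazole ring, five-membered and made of C2, N4, C9, C7 and O8. C2 now bears the original oxazole ring and O8, C7 bears the methyl group and O8, C9 bears its hydrogen, and the formal charges are gone.

Electronic energies in the gas phase, barriers from the reactant at its lowest located minimum; both levels on geometries from B3LYP-D3(BJ)/def2-SVP.

At B3LYP/def2-SVP this step's barrier is 3.3 kcal/mol, at B3LYP-D3(BJ)/def2-SVP 3.1 kcal/mol: a move by -0.2 kcal/mol. Computed alike, 53 steps of its class show a median move of -0.8 kcal/mol; the middle eight tenths reach from -1.3 kcal/mol to -0.2 kcal/mol: this step lies at the upper edge of that span. The class's median added to the barrier at B3LYP/def2-SVP estimates the barrier at B3LYP-D3(BJ)/def2-SVP for a next step computed alike, 0.6 kcal/mol being the allowance: in eight of ten cases or more a counted step stayed within the allowance. If nothing is added, this step's barrier at B3LYP/def2-SVP is 0.2 kcal/mol off the one at B3LYP-D3(BJ)/def2-SVP; with the median added the sum reads 2.5 kcal/mol and misses by 0.6 kcal/mol: within the allowance; for this one step adding the median widens the miss. The 53 steps counted include this step.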